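The forecaster reasoned from the drawn step `C[C:1](=[CH2:5])[O:9][CH2:3][C:4]#[C:2]C1CCCC1>>C[C:1]([CH2:5][C:2](C1CCCC1)=[C:4]=[CH2:3])=[O:9]`. The step drawn here, read from left to right, is a propargyl Claisen-type [3,3]-sigmatropic rearrangement to an allene. On the left, O9 links C1 to C3. C1 also carries a methyl group and the methylene end C5, while C3 is joined to C4, and C4 is triple-bonded to C2, the carbon that bears the five-membered cyclopentyl ring. On the right, C5-C2 forms and O9-C3 breaks. C1-O9 rises to a double bond, C5-C1 drops to a single bond, C3-C4 rises to a double bond, and C4-C2 drops to a double bond. The methyl group stays on C1 and the cyclopentyl ring stays on C2.

The forecaster pictured O9, C1 and C5 on the vinyl side and C3, C4 and C2 on the propargyl side as one cyclic array of six atoms. It reasoned that the methyl group on C1 should lower the barrier a little. It judged that the cyclopentyl group on C2 would have a small net effect. The forecaster argued that the rehybridizing carbon C2 should keep the forming C5-C2 distance longer than in an allyl analogue. The breaking O9-C3 bond would then be only moderately stretched. The forecaster reasoned that a carbonyl replacing an enol ether should supply a large driving force. It reasoned that such an exergonic step should shift the transition state toward the reactant side. The forecaster judged that the ring would already have to be substantially organized. The forecaster concluded that the transition state would be central. Those thoughts would yield one figure for the barrier and one length each for C5-C2 and O9-C3.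

Now the energies of the step, for which energies are given in free energy (low modes after Grimme, 1 atm) at ωB97M-V/def2-TZVP//B3LYP-D3(BJ)/def2-SVP in the gas phase and a barrier is counted from the minimum at the reactant end of the path, unless something else is named. The overall balance comes to a -24.3 kcal/mol reaction energy at ωB97M-V/def2-TZVP//B3LYP-D3(BJ)/def2-SVP in the gas phase, in free energy (low modes after Grimme, 1 atm), between the minima at the two ends of the path. At B3LYP-D3(BJ)/def2-SVP, in electronic energy, the SMD (solvation model based on density) continuum model of acetonitrile in place of the gas phase moves the barrier, counted from the minimum at the reactant end of the path, by 0.2 kcal/mol: the two values count as about the same. How high is the climb itself? Keeping the structures of the saddle point and of the minima on both sides as B3LYP-D3(BJ)/def2-SVP gave them, the barrier in free energy (low modes after Grimme, 1 atm) above the minimum at the reactant end of the path in the gas phase is 23.6 kcal/mol at B3LYP-D3(BJ)/def2-SVP, 23.9 kcal/mol at B3LYP/6-31G(d), 27.4 kcal/mol at ωB97X-D/6-311+G(d,p), 28.3 kcal/mol at ωB97X-D/def2-TZVP and 27.7 kcal/mol at ωB97M-V/def2-TZVP. The blind forecast of 29.0 kcal/mol for the barrier in free energy (low modes after Grimme, 1 atm) above the minimum at the reactant end of the path at ωB97M-V/def2-TZVP//B3LYP-D3(BJ)/def2-SVP in the gas phase proved 1.3 kcal/mol too high, which counts as a hit.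

The geometry of the saddle point comes next. The new bond ends at a C5-C2 distance of 1.52 Å at the product end of the path, and the optimised saddle point has a C5-C2 distance of 2.17 Å at the transition state. The forecast of 2.25 Å for C5-C2 proved 0.08 Å too long, which counts as a hit. The bond on the oxygen side starts from an O9-C3 distance of 1.42 Å at the reactant end of the path, and the same saddle point has an O9-C3 distance of 1.79 Å at the transition state. The forecast of 1.95 Å for O9-C3 proved 0.16 Å too long.

How far has each bond come at that point? Here by bond order is meant the Wiberg bond order in the IAO basis, by charge the IAO charge, at B3LYP-D3(BJ)/def2-SVP. In the computed structure one finds a bond order of 0.35 for C5-C2 at the transition state beside a bond order of 0.53 for O9-C3. Around the rest of the ring stand a bond order of 1.32 for C1-O9 and a bond order of 1.37 for C3-C4, along with a bond order of 1.48 for C5-C1 and a bond order of 2.35 for C4-C2. The oxygen atom goes from O9 with a charge of -0.35 e at the reactant end of the path to O9 with a charge of -0.41 e at the transition state. The methylene end goes from C5 with a charge of -0.37 e at the reactant end of the path to C5 with a charge of -0.33 e at the transition state. Measured against the two ends of the path, C5-C2 stands at 35% of its change in bond order, and O9-C3 stands at 44% of its change in bond order. On average the two forming and breaking bonds stand at 40% of their change in bond order. Along the path the bonds change in one stage. The blind forecast that the transition state would be central does not hold: the saddle point is early.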